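`CC(=O)[N-:3]/[N+:9](C)=[N:5]/C.CCOC(=O)[C:6]#[CH:8]`

The bonds at stake are N5-C6, N3-C8, N5-N9 and C6-C8, on the labelled atoms of `CC(=O)[N-:3]/[N+:9](C)=[N:5]/C.CCOC(=O)[C:6]#[CH:8]>>CCOC(=O)[C:6]1=[CH:8][N:3](C(C)=O)[N:9](C)[N:5]1C`. As drawn, from left to right, this step is a 1,3-dipolar cycloaddition of an azimine to an alkyne. The azimine is an open chain of three nitrogen atoms, N3, N9 and N5. N3 carries the formal negative charge and an acetyl group. N9, the central atom, carries the formal positive charge and a methyl group. N5 is joined to N9 by a double bond and carries a methyl group of its own. The alkyne is the ethyl ester of propiolic acid: C6 carries the ester group, and C8, the other end of the triple bond, carries a hydrogen atom. Two bonds form, each from one end of the nitrogen chain to one carbon of the alkyne. N5, the nitrogen with the methyl group, meets C6, the carbon with the ester group, in the new bond N5-C6. N3, the nitrogen with the acetyl group, meets C8, the carbon with the hydrogen atom, in the new bond N3-C8. N9, in the middle of the chain, takes part in neither new bond. The N5-N9 bond drops to a single bond, and the C6-C8 bond drops from a triple to a double bond. The acetyl group and the ester group change no bond of their own. What is new in the product is a five-membered ring of three nitrogen atoms and two carbon atoms, uncharged as drawn, with its one double bond between the two carbons. On geometries from B3LYP-D3(BJ)/def2-SVP throughout: electronic energies in the gas phase, with barriers from the complex of the two partners. A complex of the two molecules lies 10.6 kcal/mol below them at B3LYP-D3(BJ)/def2-SVP, and the saddle point 0.2 kcal/mol below them: counted from the separated molecules the barrier would be negative, so the barriers here count from the complex. The depth of the complex is no sharp number here: in a double-zeta basis close partners borrow each other's basis functions, and that lowers both the complex and the transition state by a few kcal/mol against the separated molecules. This step's barrier is 10.4 kcal/mol at B3LYP-D3(BJ)/def2-SVP and 13.5 kcal/mol at ωB97M-V/def2-TZVP: it moves by +3.1 kcal/mol. Of its class 304 steps are computed alike: for them that move has a median of +3.1 kcal/mol, and eight of ten lie between +1.9 kcal/mol and +4.6 kcal/mol: this step lies inside that span. In eight of ten or more of these steps the class's median, added to the barrier at B3LYP-D3(BJ)/def2-SVP, gave the barrier at ωB97M-V/def2-TZVP to within 1.5 kcal/mol: on a next step of the class computed alike allow for that much. For this step too the sum came within the allowance: 13.5 kcal/mol, 0.0 kcal/mol from its barrier at ωB97M-V/def2-TZVP; without the median added the miss is 3.1 kcal/mol; this step is itself among the 304 steps counted.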